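`N#C[C@@H:6]1[NH:7][C@@H:9]1[C:11]#[CH:5]` opens the first reaction, and `O=[C:4]1CO[C@@H:12]1[CH3:13]` opens the second reaction. The former is an aziridine, a three-membered ring of C6, N7 and C9. Each ring carbon carries one hydrogen and one substituent: C6 bears a cyano group, and C9 bears an ethynyl group made up of C11 and C5. N7 carries a hydrogen of its own, and the third side of the ring is the carbon-carbon bond between C6 and C9. The terminal carbon C5 holds the one alkyne hydrogen, and the inner alkyne carbon C11 holds none. The latter is an oxetanone, a four-membered ring of C4, a methylene carbon, the ring oxygen and C12. C4 is the carbonyl carbon of a ketone, with its oxygen outside the ring. C12 stands between the ring oxygen and C4, carries one hydrogen and bears a methyl group, C13, whose three hydrogens include H13. The aziridine is drawn with defined stereochemistry at both ring carbons, the oxetanone at the carbon that bears the methyl group.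

The aziridine ends as `N#C[C@H:6]1[CH:5]=[C:11]=[CH:9][NH:7]1`. One bond of the ring goes and one new bond comes: C9-C6 breaks, and C5-C6 forms. C6 moves its attachment from C9 to the alkyne terminus C5, two bonds along the carbon chain. N7 stays bonded to C6 and to C9, and C11 stands between C5 and C9 on both sides of the arrow. The three-membered ring is gone, and in its place stands a five-membered ring of C6, C5, C11, C9 and N7: the two alkyne carbons have entered the ring. C5-C11, a triple bond in the reactant, is drawn as a double bond in the product, and C11 carries double bonds to both its carbon neighbours, an allene held inside a ring. The cyano group stays on C6 with its triple bond intact. Four bonds to hydrogen stand on each side of the arrow, at C5, C6, C9 and N7, and every hydrogen stays on its atom. A stereo mark remains at C6 alone; C9 has become an end of the allene.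

The oxetanone ends as `O=[CH:4]CO[CH:12]=[CH2:13]`. Here two bonds break and one forms: C12-C4 breaks, C13-H13 breaks, and C4-H13 forms. C13-C12 rises to a double bond. H13 travels from the methyl carbon C13 to the carbonyl carbon C4, and at the transition state the reacting atoms form a ring of four atoms. C4 keeps its oxygen and its methylene neighbour and, with the former H13 in place of C12, has become an aldehyde carbon. C12 keeps its hydrogen and its bond to the ring oxygen, and with C13 it makes a vinyl group on that oxygen. The product is an open chain that reads aldehyde, methylene, oxygen, vinyl: a vinyl ether and an aldehyde in one molecule. The four-membered ring is gone, and no ring takes its place. Six bonds to hydrogen stand on each side of the arrow, one of them a new one at C4 and one of the old ones gone from C13. The product has no stereocentre; the stereo mark at C12 is gone with the ring.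

Read next to each other, the two drawings share a plan. Each starts from one neutral molecule with a ring of three or four atoms and one heteroatom in that ring. In each, a carbon-carbon bond of the ring breaks, and each product holds a carbon-carbon double bond at a place where the start has a single bond. Each also carries a group that passes through unchanged as drawn: the cyano group in the aziridine, the carbonyl double bond in the oxetanone. The drawings part on several counts. The ring heteroatom is nitrogen in one and oxygen in the other. The aziridine holds seven heavy atoms, the oxetanone six. The aziridine rebuilds itself into a new ring, whereas the oxetanone opens into a chain. In the aziridine every hydrogen stays where it is drawn, and in the oxetanone one hydrogen changes its carbon. Laid side by side, in the second reaction a hydrogen is among the atoms whose bonds form or break, in the first reaction none is; both start from one molecule and end as one; the two are paired because their electronic barriers lie within 5.0 kcal/mol, their heavy atoms within three, they share no molecule and are not of one class.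

The level is ωB97M-V/def2-TZVP on geometries from B3LYP-D3(BJ)/def2-SVP in the gas phase throughout; each barrier is counted from the minimum at the reactant end of the path. Temperature 298.15 K; zero-point and thermal terms from a frequency calculation at B3LYP-D3(BJ)/def2-SVP. The first reaction's barrier in kcal/mol: electronic energy 77.5; with zero-point energy 75.6; enthalpy 75.4; free energy (harmonic, 1 atm) 76.1; free energy (low modes after Grimme, 1 M) 76.0. The second reaction's barrier in kcal/mol: electronic energy 81.6; with zero-point energy 78.5; enthalpy 78.1; free energy (harmonic, 1 atm) 79.0; free energy (low modes after Grimme, 1 M) 79.0. A move of the standard state from 1 atm to 1 M changes neither free-energy barrier: one species goes in and one saddle point comes out in each reaction. Apart from the standard state, the last step moves the first reaction's barrier by -0.1 and the second's by 0.0 kcal/mol: the low modes' treatment after Grimme.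

The second reaction's barrier is the higher in both: by 4.1 kcal/mol in electronic energy and by 3.0 kcal/mol in free energy (low modes after Grimme, 1 M), a gap narrower by 1.1 kcal/mol. Zero-point energy changes the first reaction's barrier less the second's by +1.2, the step to enthalpy by +0.2, the step to free energy by -0.2 and the last step by -0.1 kcal/mol: +1.1 kcal/mol in all, from -4.1 kcal/mol in electronic energy to -3.0 kcal/mol in free energy (low modes after Grimme, 1 M); a plus raises the first reaction's barrier against the second's. The largest of the four parts is that of zero-point energy; among pairs of this kind (a hydrogen at the changing bonds in one reaction alone; both from one molecule to one) drawn as this one is, computed alike, in which one step leads at all, it is that step in 74 of every 100. Zero-point energy shifts the second reaction's barrier by -3.1 and the first reaction's by -1.9 kcal/mol; 1.2 kcal/mol lies between the two steps, and the lower one is the second reaction's. C13-H13 breaks in the methyl group that stands on C12, outside the four-membered ring of the oxetanone. Above 2,500 cm-1 the first reaction has four modes in the reactant and four at the saddle point, the second six and five; in both the first count equals the number of bonds to hydrogen atoms; the second reaction has one such mode fewer at its saddle point and one bond to hydrogen that breaks, C13-H13; the first reaction has none fewer and none that breaks. On both drawings the bonds to hydrogen form one group of stretches and everything else the other, and the modes above 2,500 cm-1 move the first reaction's barrier by -0.3 and the second's by -3.9 kcal/mol: the second reaction's part is the lower by 3.6 kcal/mol; all other modes together move the first's by -1.6 and the second's by +0.8 kcal/mol. For the pair drawn here, with a hydrogen on the move in the oxetanone alone, as in 79 of 100 pairs of this kind, the reaction with a hydrogen among the atoms whose bonds form or break has the lower zero-point step; this share is counted over all pairs of the kind, and asks only which zero-point step is the lower. In the second reaction one stretch of a bond to hydrogen, a mode above 2,500 cm-1, is there in the reactant and not at the saddle point: that of the bond that breaks; its zero-point energy comes off the barrier; of the 3.6 kcal/mol that the modes above 2,500 cm-1 put between the two zero-point steps, all other modes together take back 2.4 kcal/mol.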